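The nitrone `C=CC[N+:2](=[CH2:9])[O-:1]` has O1 and the methylene carbon C9 on N2, and N2 also carries an allyl group that stays untouched. One alkene partner is `CC(=O)N(C)[CH:8]=[CH2:7]`, with the acetyl(methyl)amino group bound through its nitrogen to C8. The other is `CN(C)C(=O)[CH:8]=[CH2:7]`, with the dimethylcarbamoyl group bound through its carbonyl carbon to the same atom. C7 is a bare methylene end in both alkenes. The reaction as drawn for the acetyl(methyl)amino member is `C=CC[N+:2](=[CH2:9])[O-:1].CC(=O)N(C)[CH:8]=[CH2:7]>>C=CC[N:2]1[CH2:9][CH2:7][C@@H:8](N(C)C(C)=O)[O:1]1`: C9-C7 forms, O1-C8 forms, C7-C8 and N2-C9 drop to single bonds, and a ring of five atoms closes. The group that varies therefore sits directly on an atom that gains a bond. What does exchanging this one group do to the barrier? Does O1-C8 come as far in one member as in the other, and which reacting atoms carry a different charge at the transition state?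

For the energies that follow, unless the sentence names something else, read every energy as electronic energy at ωB97M-V/def2-TZVP on geometries from B3LYP-D3(BJ)/def2-SVP in the gas phase and every barrier as measured from the separated molecules. In the calculation, going from the dimethylcarbamoyl member to the acetyl(methyl)amino member raises the barrier in electronic energy above the separated molecules at ωB97M-V/def2-TZVP//B3LYP-D3(BJ)/def2-SVP in the gas phase by 5.3 kcal/mol, from 4.9 kcal/mol to 10.2 kcal/mol. For comparison, the barrier in electronic energy above the separated molecules at B3LYP-D3(BJ)/def2-SVP in the gas phase for the acetyl(methyl)amino member, 4.3 kcal/mol, is higher than that for the dimethylcarbamoyl member, -1.0 kcal/mol.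

For the transition states, bond orders are Wiberg bond orders in the IAO basis and charges are IAO charges, at B3LYP-D3(BJ)/def2-SVP. The transition state is early in both members, and the two members are about the same in the share of its change in bond order that C9-C7 has made, the share of its change in bond order that O1-C8 has made and the charge on C9, all at the transition state. The charges remain to be looked at, beginning with the atom that bears the varied group: the charge on C8 at the transition state of the acetyl(methyl)amino member, 0.00 e, is more positive than that at the transition state of the dimethylcarbamoyl member, -0.16 e. At the other end of the forming O1-C8 bond, the charge on O1 at the transition state of the dimethylcarbamoyl member, -0.45 e, is more positive than that at the transition state of the acetyl(methyl)amino member, -0.50 e. C7, the neighbour of C8 and one end of C9-C7, comes next: the charge on C7 at the transition state of the dimethylcarbamoyl member, -0.28 e, is more positive than that at the transition state of the acetyl(methyl)amino member, -0.35 e. At the end of the step, the reaction energy in electronic energy between the separate, relaxed molecules of the two sides at ωB97M-V/def2-TZVP//B3LYP-D3(BJ)/def2-SVP in the gas phase for the dimethylcarbamoyl member, -36.8 kcal/mol, is lower than that for the acetyl(methyl)amino member, -34.7 kcal/mol.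

Which charge at the transition state goes with the lower barrier in this pair?

In this pair the lower barrier in electronic energy above the separated molecules at ωB97M-V/def2-TZVP//B3LYP-D3(BJ)/def2-SVP in the gas phase goes with the less negative charge on O1 at the transition state.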